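Question: how high is the barrier of the cycloaddition `[CH:6]#[N+:8][CH2-:2].C/[CH:7]=[CH:5]/Sc1ccccc1>>C[C@@H:7]1[CH:6]=[N:8][CH2:2][C@H:5]1Sc1ccccc1` at each of three levels of theory, all taken on one set of optimised geometries?

Answer. Begin with the drawn structures. In `[CH:6]#[N+:8][CH2-:2]` the nitrogen N8 carries a formal positive charge and stands between two carbon ends: C6, drawn with a triple bond to N8 and bearing one hydrogen, and the methylene carbon C2, drawn with a formal negative charge. In `C/[CH:7]=[CH:5]/Sc1ccccc1` the reacting atoms are the two alkene carbons. C7 bears a methyl group, and C5 bears the sulfur atom, which in turn holds a phenyl ring. The product `C[C@@H:7]1[CH:6]=[N:8][CH2:2][C@H:5]1Sc1ccccc1` is a five-membered ring made of C7, C6, N8, C2 and C5. Two bonds form, C6-C7 and C2-C5. The alkene bond C7-C5 drops to a single bond, and the triple bond C6-N8 drops to a double bond. The methyl group on C7 and the phenylthio group on C5 end up on neighbouring ring carbons.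

The saddle point and the minima on both sides were optimised at B3LYP-D3(BJ)/def2-SVP in the gas phase; the two remaining levels are single points on those geometries. Two things are open. What barrier does each level assign to this step? How large is the shift of each single-point level against the level of the geometries?

On conventions, barriers are counted from the separated molecules; unless something else is named they are given in electronic energy, in the gas phase, at B3LYP-D3(BJ)/def2-SVP. For the barriers, on the geometries optimised at B3LYP-D3(BJ)/def2-SVP, the saddle point's and those of the minima on both sides, the barrier in electronic energy above the separated molecules in the gas phase comes to 4.0 kcal/mol at B3LYP-D3(BJ)/def2-SVP, 4.3 kcal/mol at PBE0-D3(BJ)/def2-TZVP and 6.6 kcal/mol at ωB97M-V/def2-TZVP.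

The reaction energies come next. The geometry's own level yields a reaction energy in electronic energy between the separate, relaxed molecules of the two sides at B3LYP-D3(BJ)/def2-SVP in the gas phase that comes to -68.1 kcal/mol. The first single point has a reaction energy in electronic energy between the separate, relaxed molecules of the two sides at PBE0-D3(BJ)/def2-TZVP//B3LYP-D3(BJ)/def2-SVP in the gas phase that comes to -74.4 kcal/mol. The second single point has a reaction energy in electronic energy between the separate, relaxed molecules of the two sides at ωB97M-V/def2-TZVP//B3LYP-D3(BJ)/def2-SVP in the gas phase that comes to -74.9 kcal/mol.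

Now the shifts of the barrier, in the same order of levels. In electronic energy in the gas phase, the change from B3LYP-D3(BJ)/def2-SVP to PBE0-D3(BJ)/def2-TZVP//B3LYP-D3(BJ)/def2-SVP moves the barrier, counted from the separated molecules, by 0.3 kcal/mol, which counts as about the same. In electronic energy in the gas phase, the change from B3LYP-D3(BJ)/def2-SVP to ωB97M-V/def2-TZVP//B3LYP-D3(BJ)/def2-SVP raises the barrier, counted from the separated molecules, by 2.5 kcal/mol.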